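`C[C-:9]=[N+:5]=[C:4](O)[N:8]=[C:1]=N`

One bond has to be made: C1-C9. I read it off the labelled reactant, `C[C-:9]=[N+:5]=[C:4](O)[N:8]=[C:1]=N`. C9 is the carbon with the methyl group and the formal negative charge. It is joined to N5, which has the formal positive charge. N5 is joined to C4, the carbon with the hydroxyl group. C4 is joined to N8, and N8 to C1, which also holds the terminal imine nitrogen. The chain C9, N5, C4, N8, C1 is open, so joining its two ends closes a ring of five atoms. No bond of the chain is cut.

I check the other bonds against the product, `[H]/N=[C:1]1/[C:9](C)=[N:5][C:4](O)=[N:8]1`. C1-N8 drops to a single bond. C4-N8 rises to a double bond. C4-N5 drops to a single bond. The imine nitrogen on C1 stays outside the ring, with its hydrogen.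

That is the step. Now I need energies, and I fix the convention once: the level is B3LYP-D3(BJ)/def2-SVP in the gas phase and the energies are given in electronic energy, unless something else is named; a barrier is counted from the minimum at the reactant end of the path. The saddle point and the two minima beside it were optimised there. All further levels are single points on those structures.

My questions are these. How high is the climb to the ring closure? How far does the number differ when I change the level? I take the shifts before the barriers themselves.

I begin by leaving out the dispersion term and keeping all else: in electronic energy in the gas phase, the change from B3LYP-D3(BJ)/def2-SVP to B3LYP/def2-SVP//B3LYP-D3(BJ)/def2-SVP raises the barrier, counted from the minimum at the reactant end of the path, by 1.1 kcal/mol.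

Next level in my list: in electronic energy in the gas phase, the change from B3LYP-D3(BJ)/def2-SVP to M06-2X/def2-TZVP//B3LYP-D3(BJ)/def2-SVP moves the barrier, counted from the minimum at the reactant end of the path, by 0.2 kcal/mol, which counts as about the same.

And the third one: in electronic energy in the gas phase, the change from B3LYP-D3(BJ)/def2-SVP to ωB97M-V/def2-TZVP//B3LYP-D3(BJ)/def2-SVP lowers the barrier, counted from the minimum at the reactant end of the path, by 2.7 kcal/mol.

Now I can set the four values for this ring closure side by side, in that order of levels: the barrier in electronic energy above the minimum at the reactant end of the path in the gas phase, always with the saddle point and the minima on both sides as optimised at B3LYP-D3(BJ)/def2-SVP, comes to 9.1 kcal/mol at B3LYP-D3(BJ)/def2-SVP, 10.2 kcal/mol at B3LYP/def2-SVP, 9.2 kcal/mol at M06-2X/def2-TZVP and 6.3 kcal/mol at ωB97M-V/def2-TZVP.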